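`FC(F)(F)[C:5]#[N+:6][O-:8].FC(F)(F)/[N:7]=[CH:1]/c1ccccc1`

Which bonds have to be made here, and which have to give way: C5-N7, O8-C1, C5-N6, N7-C1? Here is the reaction as drawn: `FC(F)(F)[C:5]#[N+:6][O-:8].FC(F)(F)/[N:7]=[CH:1]/c1ccccc1>>FC(F)(F)[C:5]1=[N:6][O:8][C@H:1](c2ccccc2)[N:7]1C(F)(F)F`. As drawn, from left to right, this step is a 1,3-dipolar cycloaddition of a nitrile oxide to an imine.

Look at the left-hand molecule. What do you see? A chain of three atoms, C5, N6 and O8, with a trifluoromethyl group on C5. C5 is triple-bonded to N6, N6 carries a formal positive charge, and O8, singly bonded to N6, carries a formal negative charge.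

Now the partner. You have a carbon-nitrogen double bond, N7-C1. C1 bears one hydrogen and a phenyl ring, N7 bears a second trifluoromethyl group, and the drawing puts the phenyl ring and that trifluoromethyl group on opposite sides of the double bond.

Which ends meet? C5 takes N7, and O8 takes C1. Two bonds form, C5-N7 and O8-C1. Does anything break outright? As drawn, nothing does: every atom on the left reappears on the right. What gives way is bond order. C5-N6 drops to a double bond, and N7-C1 drops to a single bond. O8-N6 is drawn single on both sides of the arrow. And the two formal charges? They are gone from the drawing.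

What is new on the right is a ring of five atoms, C5, N6, O8, C1 and N7, with C5-N6 as its one double bond. C1 now bears O8, N7, its hydrogen and the phenyl ring, and it is drawn as a stereocentre of one configuration. N7 now bears three single bonds, to C5, to C1 and to its trifluoromethyl group.

Electronic energies in the gas phase, barriers from the separated molecules; both levels on geometries from B3LYP-D3(BJ)/def2-SVP. At B3LYP-D3(BJ)/def2-SVP this step's barrier is 6.3 kcal/mol, at B3LYP-D3(BJ)/def2-TZVP 10.9 kcal/mol: a move by +4.6 kcal/mol. The class's own record, 57 steps computed alike: a median move of +3.1 kcal/mol, eight of ten from +2.1 kcal/mol to +4.2 kcal/mol: this step lies over the upper end of that span. For a next step of this class computed alike: add the class's median to the barrier at B3LYP-D3(BJ)/def2-SVP and allow for 1.1 kcal/mol: in eight of ten or more of these steps the sum lay that near the barrier at B3LYP-D3(BJ)/def2-TZVP. For this step the sum is 9.4 kcal/mol and the barrier at B3LYP-D3(BJ)/def2-TZVP 10.9 kcal/mol: 1.5 kcal/mol apart, outside the allowance; with nothing added the two barriers lie 4.6 kcal/mol apart; this step is itself among the 57 steps counted.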